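Start at the reactant end of the path, before any bond has started to change. Two separate molecules are in play here, and the whole step as drawn is `C[C:4]#[N+:8][S-:1].C[C:5](c1ncco1)=[O:9]>>C[C:4]1=[N:8][S:1][C@@:5](C)(c2ncco2)[O:9]1`. The step drawn here, read from left to right, is a 1,3-dipolar cycloaddition of a nitrile sulfide to a carbonyl group.

Take the nitrile sulfide, `C[C:4]#[N+:8][S-:1]`, atom by atom. Its reacting chain runs C4, N8, S1. C4 carries a methyl group and is drawn triple-bonded to N8. N8 has a positive formal charge and nothing attached to it apart from C4 and S1. S1 is the terminal atom, with a negative formal charge and no further group on it.

The other molecule, `C[C:5](=[O:9])c1ncco1`, is a ketone. Its carbonyl carbon C5 is double-bonded to O9 and bears two groups: a methyl group and an oxazole ring. That ring is attached through its carbon between the ring nitrogen and the ring oxygen, so a ring carbon flanked by two heteroatoms sits right next to C5. O9 carries nothing else.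

Now for what has to change. Two bonds form: C4-O9 and S1-C5. Oxygen goes to the carbon end of the chain, and carbon goes to the sulfur end. No bond breaks outright in the drawing. C4-N8 drops to a double bond. O9-C5 drops to a single bond.

The result is `C[C:4]1=[N:8][S:1][C@@:5](C)(c2ncco2)[O:9]1`. Its new five-membered ring runs C4, N8, S1, C5, O9 and back to C4, and both formal charges are gone. C4 keeps its methyl group and now has N8 and O9 as its other neighbours. N8 ends up bonded to C4 and S1 with no other group, and S1 to N8 and C5. C5 now has four different neighbours: O9, S1, the methyl group and the oxazole ring. It is therefore a stereocentre, and the product is drawn with one configuration there. The oxazole ring comes through the step with its drawn bonds unchanged.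

Energies are electronic, at B3LYP-D3(BJ)/def2-SVP in the gas phase, counted from the complex of the two partners; how far a bond has come means the share made of its change in Wiberg bond order between the path's two ends. This step's barrier is 12.4 kcal/mol and its reaction energy -18.5 kcal/mol. The saddle point has C4-O9 at 1.91 Å (bond order 0.34) and S1-C5 at 2.62 Å (bond order 0.31). The 66 steps of its class, computed alike, have a median of 32% for how far the two forming bonds have come at the saddle point, and eight of ten lie between 29% and 34%; here it is 34% on the mean: this step lies at the upper edge of that span, within a point of its end. These steps split at their median reaction energy, -23.5 kcal/mol: the more downhill half has its saddle points at a median of 31%, the other half at 32%: within a point of each other: in this class the two halves do not part; this step is of the less downhill half. Taken class by class, 167 classes computed alike: the classes' saddle points lie at a median of 26% in the third with the most downhill median reaction energies (-107.9 kcal/mol to -35.0 kcal/mol), 39% in the middle third, 51% in the third at the uphill end (-7.8 kcal/mol to +38.4 kcal/mol); this step's class, at -23.5 kcal/mol, belongs to the middle third; for related steps textbooks know this direction, the more downhill the earlier the saddle point, as the Hammond postulate. Within 3 points of the median of this step's class: there lie eight of ten or more of its steps, and so much a next step of the class has to allow for. This step's reaction energy is better taken from ωB97M-V/def2-TZVP, which on the same geometries gives -28.2 kcal/mol. At ωB97M-V/def2-TZVP the median reaction energy for this step's class would be about -36 kcal/mol in place of -23.5 kcal/mol.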